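Structures first: `N#Cc1cccc([C@@H:3]2[CH:7]=[CH:8][CH2:2][S:6]2(=O)=O)c1>>N#Cc1cccc(/[CH:3]=[CH:7]\[CH:8]=[CH2:2])c1.O=[S:6]=O`. C3 is the busy carbon: it carries one hydrogen, a benzene ring and S6, and it is the stereocentre as drawn. The benzene ring has a cyano group meta to C3. On the other side of S6 sits C2, a plain methylene end with two hydrogens and nothing else on it besides C8 and S6. S6 is a sulfone sulfur with two oxygens on it, and it is bonded to both C3 and C2. Between those two carbons run C7 and C8, each with one hydrogen, joined by the ring's double bond. Counting round gives a five-membered ring of one sulfur and four carbons.

Now the right-hand side. Sulfur dioxide stands alone there, made up of S6 and its two oxygens, so S6 has parted from both of its carbons. That means C3-S6 breaks and C2-S6 breaks. The four carbons stay in a chain, running C3, C7, C8, C2, with the benzene ring at one end and the methylene at the other. Reading the double bonds off that diene, C3-C7 rises to a double bond, C8-C2 rises to a double bond, and C7-C8 drops to a single bond. Every carbon-carbon link in the diene already exists in the ring, so nothing new is drawn between atoms that were apart. The drawn diene has the benzene ring and C8 cis across C3-C7, and C3 stops being a stereocentre. The question now is how high the saddle point for all this lies.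

Energies are electronic, at B3LYP-D3(BJ)/def2-SVP; the barrier is counted from the minimum at the reactant end of the path; each number in a solvent rests on single points at the gas-phase geometries and is set against the gas phase; 0.5 kcal/mol or less counts as about the same. The calculation gives the loss of sulfur dioxide from `N#Cc1cccc([C@@H:3]2[CH:7]=[CH:8][CH2:2][S:6]2(=O)=O)c1` a barrier of 19.0 kcal/mol in the gas phase. Acetonitrile raises the barrier by 1.8 kcal/mol in the conductor-like model and raises it by 1.7 kcal/mol in SMD. S6 leaves with both of its oxygens. Toluene raises the barrier by 1.1 kcal/mol in the conductor-like model and raises it by 0.8 kcal/mol in SMD. C3 keeps its hydrogen and its benzene ring through the step as drawn. In the conductor-like model the barrier comes out 0.7 kcal/mol higher in acetonitrile than in toluene. Charges are IAO charges. The labelled atoms are the ring atoms of the reactant as drawn, S6, C3, C7, C8 and C2; at them C3-S6 and C2-S6 break, C3-C7 and C8-C2 rise to double bonds, and C7-C8 drops to a single bond. Signs aside, the labelled atoms bear 0.62 e less charge at the transition state than at the reactant end of the path. Take 100 steps computed alike whose labelled atoms bear over 0.10 e less charge, signs aside, at the transition state: acetonitrile in the conductor-like model lowers the barrier in 31 of them, leaves it about the same in 36 and raises it in 33; this step is among the 33 with the higher barrier; in SMD acetonitrile raises this step's barrier. On the same geometries the more reliable ωB97M-V/def2-TZVP gives this step a gas-phase barrier of 34.2 kcal/mol.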